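Looking at `C[S:5]CC1CC1.CCC[CH2:1][Br:8]>>CCC[CH2:1][S@@+:5](C)CC1CC1.[Br-:8]`, the forecaster reasoned that the sulfur lone pair should attack C1 from the side opposite Br8. The step drawn here, read from left to right, is a bimolecular alkylation of a sulfide by an alkyl halide to a sulfonium salt. Partner A is `C[S:5]CC1CC1`, which bears S5, and partner B is `CCC[CH2:1][Br:8]`, which bears C1 and Br8.

What can be read off the drawing before anything is estimated? Partner A carries a methyl group and a cyclopropylmethyl group on its sulfur. Partner B is an unbranched chain of four carbons, and C1 is the carbon that bears Br8. S5-C1 forms and C1-Br8 breaks. Three groups then stand on S5, which bears a formal positive charge in the product, while Br8 leaves as bromide. The drawing stops there. It gives no height for the barrier, no lengths for the two bonds at the saddle point, and no place for that saddle point between the two ends of the path. Each of these has to be asked for separately.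

The forecaster reasoned that backside approach to this primary carbon should be unobstructed. It expected sulfur to be a soft and unhindered nucleophile. The forecaster reasoned that the polar continuum should favour the transition state over the neutral complex. The forecaster inferred a barrier height from how slowly such alkylations should go at room temperature and how readily they should go on warming. For the geometry, the carbon-bromine bond should be clearly stretched beyond its normal length. The forming sulfur-carbon bond should still be elongated relative to a finished sulfonium bond. The forecaster concluded that both partial bonds should sit near the midpoint of their changes, and that the transition state should be central.

The calculation can now be questioned, one point at a time. Does anything stand between the two ends of the path? Along the path the bonds change in one stage. The calculation locates the saddle point with a single imaginary frequency of 364i cm-1. The three reacting atoms span an angle S5-C1-Br8 of 159° at the transition state.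

A bond cannot be called stretched until its starting length is known. The path starts with C1-Br8 measuring 2.00 Å at the reactant end of the path. The optimised structure then has C1-Br8 measuring 2.56 Å at the transition state; the forecast of 2.45 Å for C1-Br8 was 0.11 Å too short, which counts as a hit. That structure also has S5-C1 measuring 2.54 Å. The forecast of 2.40 Å for S5-C1 was 0.14 Å too short, which counts as a hit. The path ends on S5-C1 measuring 1.84 Å at the product end of the path.

Lengths alone leave a doubt, since two distances say nothing directly about how the motion across the saddle point is shared. So how is it shared? Of the stretching of the two forming and breaking bonds in the imaginary mode, S5-C1 makes up 54%, and of the stretching of the two forming and breaking bonds in the imaginary mode, C1-Br8 makes up 46%.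

Distances also need a second measure beside them. By bond order is meant the Wiberg bond order in the IAO basis, by charge the IAO charge, at B3LYP-D3(BJ)/ma-def2-SVP (with p functions on hydrogen). What do the two partial bonds look like by that measure? The saddle structure carries S5-C1 with a bond order of 0.36 at the transition state and C1-Br8 with a bond order of 0.43. Those values mean little until they are set against the two ends of the path. S5-C1 stands at 38% of its change in bond order, and C1-Br8 stands at 55% of its change in bond order. On average the two forming and breaking bonds stand at 46% of their change in bond order. The blind forecast that the transition state would be central holds: this is a central transition state.

What has happened between the partners meanwhile? Partner A has given up 0.29 e of charge at the transition state, and partner B has taken up 0.29 e of charge at the transition state.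

None of this prices the step. Energies come in here, and barriers are counted from the complex of the two partners; unless something else is named they are given in electronic energy, in a conductor-like polarizable continuum model of acetonitrile, at ωB97M-V/def2-TZVP//B3LYP-D3(BJ)/ma-def2-SVP (with p functions on hydrogen); the geometries were optimised in that medium too. Three things remain to be asked: what it costs to bring the partners into shape, what they get back from each other, and how high the climb is. On the cost, the electronic distortion energy of partner B at B3LYP-D3(BJ)/ma-def2-SVP (with p functions on hydrogen) in a conductor-like polarizable continuum model of acetonitrile, 21.2 kcal/mol, is larger than that of partner A, 0.1 kcal/mol. What the partners get back from each other is an electronic interaction energy of -10.8 kcal/mol between the two distorted partners at the transition state at B3LYP-D3(BJ)/ma-def2-SVP (with p functions on hydrogen) in a conductor-like polarizable continuum model of acetonitrile.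

Where does the step end, compared with where it began? Between the two ends lies a reaction energy in electronic energy between the minima at the two ends of the path at ωB97M-V/def2-TZVP//B3LYP-D3(BJ)/ma-def2-SVP (with p functions on hydrogen) in a conductor-like polarizable continuum model of acetonitrile that comes to -10.1 kcal/mol.

And the climb itself? Any barrier has to be read together with its starting point and its level, and each figure here names its own. The calculation offers a barrier in electronic energy above the separated molecules at B3LYP-D3(BJ)/ma-def2-SVP (with p functions on hydrogen) in a conductor-like polarizable continuum model of acetonitrile that comes to 10.6 kcal/mol. The figure to weigh is a barrier in electronic energy above the complex of the two partners at ωB97M-V/def2-TZVP//B3LYP-D3(BJ)/ma-def2-SVP (with p functions on hydrogen) in a conductor-like polarizable continuum model of acetonitrile that comes to 20.8 kcal/mol. The blind forecast of 23.0 kcal/mol for the barrier in electronic energy above the complex of the two partners at ωB97M-V/def2-TZVP//B3LYP-D3(BJ)/ma-def2-SVP (with p functions on hydrogen) in a conductor-like polarizable continuum model of acetonitrile was 2.2 kcal/mol too high.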